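`c1ccc(CC[CH2:9][N+:1]#[C-:2])cc1`

The bonds at stake are C9-C2 and C9-N1, and the step is drawn as `c1ccc(CC[CH2:9][N+:1]#[C-:2])cc1>>c1ccc(CC[CH2:9][C:2]#[N:1])cc1`. C9-C2 forms and C9-N1 breaks. C9 is the methylene end of a three-carbon chain whose other end carries a phenyl ring; on the left it is bonded to N1, on the right to C2. N1 and C2 stay bonded to each other on both sides, by a triple bond as drawn, and the formal charges that N1 and C2 carry on the left are absent on the right.

The step drawn here, read from left to right, is a rearrangement of an isocyanide to a nitrile.

A sceptic wants three things known before saying anything about this step. How high is the saddle point between these two structures? Where does the product lie relative to the reactant? And how far does each of these numbers differ from one level of theory to another?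

The saddle point and the minima on both sides were optimised at B3LYP-D3(BJ)/def2-SVP; each other level in this account is a single point on those geometries. Unless something else is named, an energy here is an electronic energy at B3LYP-D3(BJ)/def2-SVP in the gas phase, and a barrier is counted from the reactant at its lowest located minimum.

The height comes first. The calculation finds a barrier of 43.3 kcal/mol in electronic energy above the reactant at its lowest located minimum at B3LYP-D3(BJ)/def2-SVP in the gas phase. For the two ends of the step, the figure is a reaction energy of -20.0 kcal/mol in electronic energy between the separate, relaxed molecules of the two sides at B3LYP-D3(BJ)/def2-SVP in the gas phase.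

One level leaves the third question open, so each of the others has to be asked in turn. Take PBE0-D3(BJ)/def2-SVP next; its basis set is that of the geometry's own level. What does it make of the saddle point? The step there has a barrier of 43.8 kcal/mol in electronic energy above the reactant at its lowest located minimum at PBE0-D3(BJ)/def2-SVP//B3LYP-D3(BJ)/def2-SVP in the gas phase. The two ends come with a reaction energy of -20.9 kcal/mol in electronic energy between the separate, relaxed molecules of the two sides at PBE0-D3(BJ)/def2-SVP//B3LYP-D3(BJ)/def2-SVP in the gas phase. What is the shift? In electronic energy in the gas phase, the change from B3LYP-D3(BJ)/def2-SVP to PBE0-D3(BJ)/def2-SVP//B3LYP-D3(BJ)/def2-SVP moves the barrier, counted from the reactant at its lowest located minimum, by 0.5 kcal/mol, which counts as about the same.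

A further level has that basis set as well. Here the calculation arrives at a barrier of 44.3 kcal/mol in electronic energy above the reactant at its lowest located minimum at ωB97X-D/def2-SVP//B3LYP-D3(BJ)/def2-SVP in the gas phase. Its figure for the two ends is a reaction energy of -19.9 kcal/mol in electronic energy between the separate, relaxed molecules of the two sides at ωB97X-D/def2-SVP//B3LYP-D3(BJ)/def2-SVP in the gas phase.

Two levels remain, and each brings a basis set of its own. What does M06-2X/6-311+G(d,p) report for the same saddle point? On those geometries the calculation yields a barrier of 38.9 kcal/mol in electronic energy above the reactant at its lowest located minimum at M06-2X/6-311+G(d,p)//B3LYP-D3(BJ)/def2-SVP in the gas phase. Between the two ends stands a reaction energy of -20.4 kcal/mol in electronic energy between the separate, relaxed molecules of the two sides at M06-2X/6-311+G(d,p)//B3LYP-D3(BJ)/def2-SVP in the gas phase. The shift needs stating as well: in electronic energy in the gas phase, the change from B3LYP-D3(BJ)/def2-SVP to M06-2X/6-311+G(d,p)//B3LYP-D3(BJ)/def2-SVP lowers the barrier, counted from the reactant at its lowest located minimum, by 4.4 kcal/mol.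

One level is left, with the same questions to put. The saddle point comes out with a barrier of 37.9 kcal/mol in electronic energy above the reactant at its lowest located minimum at ωB97M-V/def2-TZVP//B3LYP-D3(BJ)/def2-SVP in the gas phase. The two ends carry a reaction energy of -20.5 kcal/mol in electronic energy between the separate, relaxed molecules of the two sides at ωB97M-V/def2-TZVP//B3LYP-D3(BJ)/def2-SVP in the gas phase. And the shift against the geometry's own level? In electronic energy in the gas phase, the change from B3LYP-D3(BJ)/def2-SVP to ωB97M-V/def2-TZVP//B3LYP-D3(BJ)/def2-SVP lowers the barrier, counted from the reactant at its lowest located minimum, by 5.4 kcal/mol.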